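In `C[CH:4](C)[N+:5](O)(CN)[O-:9]>>C[CH:4](C)[O:9][N:5](O)CN`, C4-O9 forms. In the same step, C4-N5 breaks. What changes in this step is this: a carbon-oxygen bond forms and a carbon-nitrogen bond breaks; the class of this step holds steps that start from one molecule, taken from a public data set and computed anew, that share one pattern of such changes with it. The sorting looks at the changing bonds and at which of them share an atom, at nothing beyond in the molecule; the members hold up to 10 non-hydrogen atoms. The reactant `C[CH:4](C)[N+:5]([O-:9])(O)CN` is a single neutral molecule built around N5, which carries a formal positive charge and four substituents: C4, a hydroxyl oxygen, the carbon of an aminomethyl group, and O9. O9 is bonded to N5 alone and carries the formal negative charge, so the two opposite charges stand on adjacent atoms. C4 is a secondary carbon holding two methyl groups and one hydrogen, and its remaining bond is the one to N5. The isopropyl group, attached through C4, is the unit that changes its partner: it leaves N5 and becomes attached to the neighbouring O9. At the saddle point the reacting atoms C4, N5 and O9 form a ring of three atoms. In the product `C[CH:4](C)[O:9][N:5](O)CN`, the new C4-O9 bond makes O9 the link between C4 and N5, and neither N5 nor O9 carries a formal charge; N5 now bears three substituents. Counted from the minimum at the reactant end of the path: electronic energies, gas phase, geometries from B3LYP-D3(BJ)/def2-SVP throughout. Between M06-2X/def2-TZVP and ωB97M-V/def2-TZVP this step's barrier moves by -2.5 kcal/mol: from 61.9 kcal/mol to 59.4 kcal/mol. Eight of ten of the 145 steps of its class computed alike show a move between -3.2 kcal/mol and +0.1 kcal/mol, with a median of -2.1 kcal/mol: this step lies inside that span. The class moves by -2.1 kcal/mol in the median, by less than its allowance; on a single step the median may help or not; the barrier at ωB97M-V/def2-TZVP of a next step computed alike is estimated by its barrier at M06-2X/def2-TZVP with the class's median added, give or take 2.2 kcal/mol: in the class itself that held for eight of ten or more of the steps. Taken as it is, this step's barrier at M06-2X/def2-TZVP misses the one at ωB97M-V/def2-TZVP by 2.5 kcal/mol; once the median is added the distance is 0.4 kcal/mol (the sum: 59.8 kcal/mol): within the allowance. The 145 steps counted include this step.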